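How far does the barrier of the step below differ from one level of theory to another when the geometries stay as they are?

The step is `C/[C:6]([N:9]=[N+:2]=[N-:7])=[N:4]\c1cccnc1>>C[c:6]1[n:9][n:2][n:7][n:4]1-c1cccnc1`. On the left, C6 carries a methyl group, and N4 carries a pyridine ring through one of its ring carbons. C6 and N4 are joined by a double bond. N9 sits on C6 and opens the chain N9, N2, N7, with a formal positive charge on N2 and a formal negative charge on the terminal N7. N4 and N7 are therefore linked through C6, N9 and N2. On the right stands a five-membered ring of one carbon and four nitrogens. The methyl group stays on C6 and the pyridine ring stays on N4. The one bond drawn as new is N4-N7, and it closes the ring.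

The step drawn here, read from left to right, is an azide-tetrazole ring closure.

The saddle point and the minima on both sides were optimised at B3LYP-D3(BJ)/def2-SVP in the gas phase, and each of the remaining levels below is a single point on those geometries. Three points are open. How far does each level shift the barrier? How high is the barrier at each level? What reaction energy does each level give? For the numbers, what follows is electronic energy at B3LYP-D3(BJ)/def2-SVP in the gas phase wherever nothing else is named, with each barrier counted from the reactant at its lowest located minimum.

Begin with the shifts, one level at a time. The opening pair of levels differ in basis set alone. For the first of the pair, set against B3LYP-D3(BJ)/def2-SVP, PBE0-D3(BJ)/def2-SVP//B3LYP-D3(BJ)/def2-SVP moves the barrier, counted from the reactant at its lowest located minimum, by 0.6 kcal/mol, which counts as about the same, both in electronic energy in the gas phase. Keeping that name and taking the second basis set, set against B3LYP-D3(BJ)/def2-SVP, PBE0-D3(BJ)/def2-TZVP//B3LYP-D3(BJ)/def2-SVP moves the barrier, counted from the reactant at its lowest located minimum, by 0.5 kcal/mol, which counts as about the same, both in electronic energy in the gas phase. With a different name in place, set against B3LYP-D3(BJ)/def2-SVP, M06-2X/6-311+G(d,p)//B3LYP-D3(BJ)/def2-SVP raises the barrier, counted from the reactant at its lowest located minimum, by 2.5 kcal/mol, both in electronic energy in the gas phase. The fourth level closes the series: set against B3LYP-D3(BJ)/def2-SVP, ωB97X-D/def2-TZVP//B3LYP-D3(BJ)/def2-SVP raises the barrier, counted from the reactant at its lowest located minimum, by 2.0 kcal/mol, both in electronic energy in the gas phase.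

Now the barriers themselves, in the same order, beginning from the level of the geometries. The starting figure for closing the ring is a 14.5 kcal/mol barrier in electronic energy above the reactant at its lowest located minimum at B3LYP-D3(BJ)/def2-SVP in the gas phase. Next comes a 15.1 kcal/mol barrier in electronic energy above the reactant at its lowest located minimum at PBE0-D3(BJ)/def2-SVP//B3LYP-D3(BJ)/def2-SVP in the gas phase. Its partner with the second basis set gives a 15.0 kcal/mol barrier in electronic energy above the reactant at its lowest located minimum at PBE0-D3(BJ)/def2-TZVP//B3LYP-D3(BJ)/def2-SVP in the gas phase. Then stands a 17.0 kcal/mol barrier in electronic energy above the reactant at its lowest located minimum at M06-2X/6-311+G(d,p)//B3LYP-D3(BJ)/def2-SVP in the gas phase. The series closes with a 16.5 kcal/mol barrier in electronic energy above the reactant at its lowest located minimum at ωB97X-D/def2-TZVP//B3LYP-D3(BJ)/def2-SVP in the gas phase.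

What separates the two sides themselves, `C/C(N=[N+]=[N-])=N\c1cccnc1` and `Cc1nnnn1-c1cccnc1`? The calculation opens with a reaction energy of -10.5 kcal/mol in electronic energy between the separate, relaxed molecules of the two sides at B3LYP-D3(BJ)/def2-SVP in the gas phase. In the same order, next stands a reaction energy of -15.1 kcal/mol in electronic energy between the separate, relaxed molecules of the two sides at PBE0-D3(BJ)/def2-SVP//B3LYP-D3(BJ)/def2-SVP in the gas phase. The second basis set brings a reaction energy of -15.4 kcal/mol in electronic energy between the separate, relaxed molecules of the two sides at PBE0-D3(BJ)/def2-TZVP//B3LYP-D3(BJ)/def2-SVP in the gas phase. Then comes a reaction energy of -14.8 kcal/mol in electronic energy between the separate, relaxed molecules of the two sides at M06-2X/6-311+G(d,p)//B3LYP-D3(BJ)/def2-SVP in the gas phase. The series ends with a reaction energy of -15.1 kcal/mol in electronic energy between the separate, relaxed molecules of the two sides at ωB97X-D/def2-TZVP//B3LYP-D3(BJ)/def2-SVP in the gas phase.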